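`COC[N:4]=[N+:3]=[N-:6].C/[CH:8]=[CH:1]\OC(F)(F)F`

Start with five atoms, and you have the ring in which the bonds change: N4, N3 and N6 from one molecule, C1 and C8 from the other. Here is the step as drawn, with the labels on the reacting atoms: `COC[N:4]=[N+:3]=[N-:6].C/[CH:8]=[CH:1]\OC(F)(F)F>>COC[N:4]1[N:3]=[N:6][C@@H:8](C)[C@H:1]1OC(F)(F)F`. The step drawn here, read from left to right, is a 1,3-dipolar cycloaddition of an azide to an alkene.

Take the left side apart with me. The azide is a chain of three nitrogens, N4, N3 and N6, with a formal positive charge on N3 and a formal negative charge on N6. N4 carries the methoxymethyl group. In the alkene you find a double bond between C1 and C8. C1 carries the trifluoromethoxy group, C8 carries a methyl group, and each of the two carbons has one hydrogen.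

Now read the right side. You see a ring of five atoms: N4, N3, N6, C8 and C1. The formal charges on N3 and N6 are gone. You can read the pairing off the labels: N4, the nitrogen with the methoxymethyl group, is joined to C1, the carbon with the trifluoromethoxy group. N6, the end nitrogen, is joined to C8, the carbon with the methyl group. Two bonds form, N4-C1 and N6-C8. N3, in the middle of the chain, gains no new partner.

One convention for the bonds: bond orders are Wiberg bond orders in the IAO basis. With that in hand, compare the two sides once more. N4-N3 drops to a single bond, and C1-C8 drops to a single bond. N3 and N6 are drawn with a double bond on both sides.

That is all the drawing can tell you, and you can turn to the path. Before any energy comes, note that unless something else is named, barriers are counted from the complex of the two partners and given in electronic energy, in the gas phase, at B3LYP-D3(BJ)/def2-SVP.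

Keep your eyes on N4 and C1, and on N6 and C8, the two pairs of atoms that must join: once 1% of the stretch of the path in which the bonds change lies behind, the electronic energy at B3LYP-D3(BJ)/def2-SVP in the gas phase has come to 10.1 kcal/mol above the complex of the two partners; N4-C1 measures 2.51 Å (bond order 0.06), N6-C8 measures 2.56 Å (0.06).

Where does the transition state lie? 42% of the stretch of the path in which the bonds change lies before the transition state.

Is that early or late? Early or late is judged here by the bond orders: on average the two forming bonds have come 36% of their way at the transition state (early under 40%, late over 60%), which makes it early; the place on the way, in per cent of the stretch, is a second measure.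

How high is it? The calculation gives a barrier of 20.4 kcal/mol in electronic energy above the complex of the two partners at B3LYP-D3(BJ)/def2-SVP in the gas phase. Beside it stands a barrier of 25.4 kcal/mol in electronic energy above the complex of the two partners at ωB97M-V/def2-TZVP//B3LYP-D3(BJ)/def2-SVP in the gas phase.

And on the way down, where do N4-C1 and N6-C8 stand? Once 74% of the stretch of the path in which the bonds change lies behind, the electronic energy at B3LYP-D3(BJ)/def2-SVP in the gas phase has come to 6.2 kcal/mol above the complex of the two partners; N4-C1 measures 1.86 Å (bond order 0.69), N6-C8 measures 1.69 Å (0.83).

How much remains? From the point at 74% of that stretch the energy has 30.3 kcal/mol yet to fall to the minimum at the product end of the path. The step has a reaction energy of -24.1 kcal/mol in electronic energy between the minima at the two ends of the path at B3LYP-D3(BJ)/def2-SVP in the gas phase.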